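`C[Si](C)(C)C[C:8]1=[C:6](C#N)[C@H:3]2O[C@@H:7]1[CH:2]=[CH:4]2`

Two bonds have to be broken, C3-C4 and C7-C2, and no pair of atoms gains a new bond, in the reaction `C[Si](C)(C)C[C:8]1=[C:6](C#N)[C@H:3]2O[C@@H:7]1[CH:2]=[CH:4]2>>C[Si](C)(C)C[c:8]1[c:6](C#N)[cH:3]o[cH:7]1.[CH:4]#[CH:2]`. As drawn, from left to right, this step is a retro-Diels-Alder loss of an alkyne from a 7-oxanorbornadiene to a furan.

The reactant is a bicycle with an oxygen bridge. Its six-membered carbon ring runs through C3, C6, C8, C7, C2 and C4, and the oxygen spans C3 and C7, which closes a five-membered ring of the oxygen with C3, C6, C8 and C7. Two carbon-carbon double bonds are drawn in it, C6-C8 and C2-C4. C6-C8 carries both substituents: C6 bears the cyano group, and C8 bears a trimethylsilylmethyl group, whose methylene links C8 to silicon. C2 and C4 each bear one hydrogen. C3 and C7 are the bridgehead atoms and the two stereocentres as drawn, each with one hydrogen and the oxygen. C3-C4 joins one bridgehead to C4, and C7-C2 joins the other bridgehead to C2.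

With C3-C4 and C7-C2 broken, C2 and C4 leave as acetylene, and C2-C4 becomes its triple bond. In the same step, C3-C6 rises to a double bond, C8-C7 rises to a double bond, and C6-C8 drops to a single bond in the Kekulé drawing of the product. What is new in that product is the furan ring, in which C3 and C7 are ring carbons next to the oxygen, each bearing one hydrogen, and the two stereocentres are gone.

Geometries from B3LYP-D3(BJ)/def2-SVP; on them electronic energies in the gas phase, barriers from the reactant at its lowest located minimum. 40.1 kcal/mol at B3LYP-D3(BJ)/def2-SVP, 44.0 kcal/mol at ωB97M-V/def2-TZVP: this step's barrier moves by +3.9 kcal/mol between the two. Its class, 153 steps computed alike, has a median of +5.4 kcal/mol for that change, with eight of ten from +3.9 kcal/mol to +7.1 kcal/mol: this step lies at the lower edge of that span. Add the class's median to a barrier at B3LYP-D3(BJ)/def2-SVP: in eight of ten or more of these steps the sum lay within 1.7 kcal/mol of the barrier at ωB97M-V/def2-TZVP; on a next step of the class allow for as much. This step's own sum, 45.5 kcal/mol, misses its barrier at ωB97M-V/def2-TZVP by 1.5 kcal/mol: within the allowance.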